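Question: in the step `C[N-:7][N+:2]#[C:8]C(F)(F)F.CCCC[C:5]#[CH:9]>>CCCC[c:5]1[c:8](C(F)(F)F)[n:2][n:7](C)[cH:9]1`, which bonds change between which atoms, and what barrier does the calculation find for it?

On the nitrile imine, a methyl group sits on N7, which carries the formal negative charge, and a trifluoromethyl group sits on C8, which is joined by a triple bond to N2, the atom with the formal positive charge. On the alkyne, a butyl chain sits on C5, and C9 is the terminal carbon, with one hydrogen. As drawn, from left to right, this step is a 1,3-dipolar cycloaddition of a nitrile imine to an alkyne.

Two bonds form: C8-C5 joins the carbon bearing the trifluoromethyl group to the carbon bearing the butyl chain, and N7-C9 joins the methylated nitrogen to the terminal carbon. The product is a pyrazole, its five-membered ring running N7, N2, C8, C5, C9. C8-N2 and C5-C9, each drawn triple in its reactant, stand in that ring as ring bonds. The formal charges of N7 and N2 are absent from the product as drawn.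

Barriers are told in electronic energy, at B3LYP-D3(BJ)/def2-SVP; the geometries are those optimised in the gas phase, and a solvent model enters by single-point energies on them; each barrier stands above the separated molecules. This step's barrier is 4.2 kcal/mol in the gas phase and 5.5 kcal/mol in a conductor-like polarizable continuum model of toluene; the shift with the change of medium is +1.3 kcal/mol. Among the steps counted for the class, 341 in all, a median shift of +1.2 kcal/mol is found, and a span of +0.8 kcal/mol to +1.7 kcal/mol for eight of ten; this step, itself counted, lies within that span. Should a further step of the class come up, the barrier in the conductor-like model of toluene is estimated as the one in the gas phase plus 1.2 kcal/mol; the margin on that is 0.5 kcal/mol (so far does the span reach from its median); the margin tells how well the one medium's barrier can stand in for the other's, nothing on the continuum model's accuracy. Worked through for this step, 4.2 kcal/mol plus 1.2 kcal/mol equals 5.4 kcal/mol, beside 5.5 kcal/mol computed in the conductor-like model of toluene, so that 0.1 kcal/mol lies between the two, inside the margin; without the 1.2 kcal/mol of the rule the gap is 1.3 kcal/mol.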